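The reactant `[H]/[N:6]=[C:5](/CO)[C:3](C)(O)[NH:1]C` carries two nitrogen atoms of different kinds. N6 is the nitrogen of an imine: it bears one hydrogen and is doubly bonded to C5, and C5 also holds a hydroxymethyl group. Next to C5 stands C3, a carbon with four different partners: a methyl group, a hydroxyl group, C5 itself and the methylamino nitrogen N1. In the product `C[NH:1][C:5]1(CO)[NH:6][C:3]1(C)O` the methylamino group is found on C5, and N6 bridges C5 and C3, so a ring of three atoms has closed, made of C5, N6 and C3. Reading the two drawings against each other gives the list of changes. N1-C5 forms. C3-N6 forms. C3-N1 breaks. C5-N6 drops to a single bond. The bond between C3 and C5 stays, and the reacting atoms N1, C3, C5 and N6 form a ring of four atoms at the transition state.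

The drawings leave several things open. Does the amino group leave C3 while the new ring bond is closing, or do these events come one after the other? Where on the path does the transition state lie, and how high is it?

Two conventions are needed for the walk along the path: the bond orders are of Wiberg's kind, in the IAO basis and the charges are IAO charges, and energies are given in electronic energy at B3LYP-D3(BJ)/def2-SVP in the gas phase, unless something else is named, and a barrier is counted from the minimum at the reactant end of the path.

The place to look on the reactant side is the migrating nitrogen N1, which stands between its old partner C3 and its new partner C5, while N6 still has to reach C3. The calculation finds that 26% into the stretch of the path in which the bonds change, the electronic energy at B3LYP-D3(BJ)/def2-SVP in the gas phase stands at 56.9 kcal/mol above the minimum at the reactant end of the path; N1-C5 is 1.71 Å long (bond order 0.51), C3-N6 is 2.53 Å long (0.05), C3-N1 is 1.80 Å long (0.63).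

The next question is where the top of the profile lies. In the calculation, the transition state comes at 41% of the stretch of the path in which the bonds change. The climb to this point amounts to a barrier of 65.9 kcal/mol in electronic energy above the minimum at the reactant end of the path at B3LYP-D3(BJ)/def2-SVP in the gas phase. A single-point energy on the same geometries yields a barrier of 67.8 kcal/mol in electronic energy above the minimum at the reactant end of the path at ωB97M-V/def2-TZVP//B3LYP-D3(BJ)/def2-SVP in the gas phase.

Beyond the top the amino group belongs to C5, and what remains to be watched is the distance between N6 and C3, the bond that closes the ring of three atoms. On the product side of the path, 75% into the stretch of the path in which the bonds change, the electronic energy at B3LYP-D3(BJ)/def2-SVP in the gas phase stands at 52.4 kcal/mol above the minimum at the reactant end of the path; N1-C5 is 1.45 Å long (bond order 0.96), C3-N6 is 2.10 Å long (0.55), C3-N1 is 2.44 Å long (0.04).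

There remains the question of the sequence of the two bonds at C3, the one to the departing nitrogen and the one to the arriving nitrogen. The computed bond orders settle it: along the path C3-N1 changes before C3-N6. How does the ring bond stand relative to the bond that the migrating nitrogen makes? Here too an order is found, for along the path C3-N6 lags behind N1-C5.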